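Question: for the cycloaddition `Br/[CH:2]=[CH:7]/[CH:3]=[CH2:5].C=CC(=O)[CH:9]=[CH2:8]>>C=CC(=O)[C@@H:9]1[CH2:5][CH:3]=[CH:7][C@@H:2](Br)[CH2:8]1`, how high is the barrier at the level of the geometry, and what do the other levels give on the same structures?

Answer. Start with the groups on the reacting atoms. In the diene `Br/[CH:2]=[CH:7]/[CH:3]=[CH2:5]` the bromine atom sits on C2, which is one end of the four-carbon chain C2, C7, C3, C5. The other end, C5, is an unsubstituted methylene carbon. In `C=CC(=O)[CH:9]=[CH2:8]` the carbonyl carbon is bonded to C9, and C8 is the terminal methylene carbon of that vinyl group. A second vinyl group hangs on the other side of the carbonyl carbon and takes no part.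

The product `C=CC(=O)[C@@H:9]1[CH2:5][CH:3]=[CH:7][C@@H:2](Br)[CH2:8]1` tells which ends meet. C5-C9 forms and C2-C8 forms, so two new bonds close a cyclohexene. C5-C3 drops to a single bond, C7-C2 drops to a single bond and C9-C8 drops to a single bond, while C3-C7 rises to a double bond. In the product the bromine-bearing carbon and the acyl-bearing carbon are both attached to C8.

At the saddle point the reacting atoms form a ring of six atoms, with the diene s-cis and the approach exo. This saddle point and the minima on both sides were optimised at B3LYP-D3(BJ)/def2-SVP; every other level is a single point on those structures.

How high is the climb from the two free molecules, and how far does the number differ between levels? On conventions, what follows is electronic energy at B3LYP-D3(BJ)/def2-SVP in the gas phase wherever nothing else is named, with each barrier counted from the separated molecules. At the geometry's own level the step has a barrier in electronic energy above the separated molecules at B3LYP-D3(BJ)/def2-SVP in the gas phase that comes to 9.3 kcal/mol. Its companion is a reaction energy in electronic energy between the separate, relaxed molecules of the two sides at B3LYP-D3(BJ)/def2-SVP in the gas phase that comes to -49.8 kcal/mol.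

Next, a level with another name and another basis set. The single points yield a barrier in electronic energy above the separated molecules at M06-2X/def2-TZVP//B3LYP-D3(BJ)/def2-SVP in the gas phase that comes to 14.7 kcal/mol. As for the shift, going from B3LYP-D3(BJ)/def2-SVP to M06-2X/def2-TZVP//B3LYP-D3(BJ)/def2-SVP, in electronic energy in the gas phase, raises the barrier, counted from the separated molecules, by 5.3 kcal/mol. For the two sides of the equation the calculation finds a reaction energy in electronic energy between the separate, relaxed molecules of the two sides at M06-2X/def2-TZVP//B3LYP-D3(BJ)/def2-SVP in the gas phase that comes to -49.0 kcal/mol.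

The third level keeps the basis set of the geometry. Here the step shows a barrier in electronic energy above the separated molecules at ωB97X-D/def2-SVP//B3LYP-D3(BJ)/def2-SVP in the gas phase that comes to 14.0 kcal/mol. Beside it stands a reaction energy in electronic energy between the separate, relaxed molecules of the two sides at ωB97X-D/def2-SVP//B3LYP-D3(BJ)/def2-SVP in the gas phase that comes to -55.8 kcal/mol. Against the level of the geometry, going from B3LYP-D3(BJ)/def2-SVP to ωB97X-D/def2-SVP//B3LYP-D3(BJ)/def2-SVP, in electronic energy in the gas phase, raises the barrier, counted from the separated molecules, by 4.6 kcal/mol.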